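The frontier orbitals open the account of this step: `COC[C:6]#[N+:1][CH2-:9].CCC[C:2]#[N:8]>>CCC[C:2]1=[N:8][CH2:9][N:1]=[C:6]1COC`. In it, partner A is `[CH2-:9][N+:1]#[C:6]COC`, which bears N1, C6 and C9, and partner B is `CCC[C:2]#[N:8]`, which bears C2 and N8. The calculation places the HOMO of partner A at -5.5 eV at B3LYP-D3(BJ)/def2-SVP and the LUMO of partner A at -0.2 eV at B3LYP-D3(BJ)/def2-SVP. Partner B has the HOMO of partner B at -8.9 eV at B3LYP-D3(BJ)/def2-SVP and the LUMO of partner B at 0.6 eV at B3LYP-D3(BJ)/def2-SVP.

Which pairing of a filled orbital with an empty one lies closer? The gap from the HOMO of partner B to the LUMO of partner A at B3LYP-D3(BJ)/def2-SVP, 8.6 eV, is larger than the gap from the HOMO of partner A to the LUMO of partner B at B3LYP-D3(BJ)/def2-SVP, 6.1 eV.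

The step drawn here, read from left to right, is a 1,3-dipolar cycloaddition of a nitrile ylide to a cyano group.

What has to happen in the structures? Two bonds form: C6-C2 and C9-N8. The product `CCC[C:2]1=[N:8][CH2:9][N:1]=[C:6]1COC` carries a five-membered ring. C2 bears a propyl chain, C6 bears a methoxymethyl group, and C9 is a bare methylene end with the formal negative charge beside the formal positive charge on N1. How long are the new bonds at the saddle point, how far has each come, and how high is the climb?

The lengths come straight from the optimised structure, which has 2.23 Å for C6-C2 and 2.37 Å for C9-N8 at the transition state. The finished ring has C6-C2 at 1.50 Å at the product end of the path and C9-N8 at 1.45 Å.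

How far has each bond come? Here bond orders are Wiberg bond orders in the IAO basis and charges are IAO charges, at B3LYP-D3(BJ)/def2-SVP. In these terms, C6-C2 has made 28% of its change in bond order at the transition state, and C9-N8 has made 22% of its change in bond order. The bonds already present in the partners stand at a bond order of 2.59 for C2-N8 and a bond order of 1.53 for C9-N1.

Where on the path does this point lie? The saddle point is early, and the path runs in one stage.

Which partner gives electrons on the way there? Partner A has given up 0.16 e of charge at the transition state, and partner B has taken up 0.16 e of charge at the transition state.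

Now the energies: energies are given in free energy (low modes after Grimme, 1 M) at ωB97M-V/def2-TZVP//B3LYP-D3(BJ)/def2-SVP in the gas phase and a barrier is counted from the complex of the two partners, unless something else is named. What does it cost to bend each partner into shape, and what comes back from their contact? The 13.5 kcal/mol of electronic energy to distort partner A, the 8.0 kcal/mol of electronic energy to distort partner B and the electronic interaction energy of -14.6 kcal/mol between them add up to the barrier of 6.9 kcal/mol in electronic energy above the separated molecules at B3LYP-D3(BJ)/def2-SVP in the gas phase.

How high is the climb in free energy? The calculation arrives at a barrier of 18.1 kcal/mol in free energy (low modes after Grimme, 1 M) above the complex of the two partners at ωB97M-V/def2-TZVP//B3LYP-D3(BJ)/def2-SVP in the gas phase.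

Where does the step end? The ring closes with a reaction energy that comes to -47.7 kcal/mol in free energy (low modes after Grimme, 1 M) between the minima at the two ends of the path at ωB97M-V/def2-TZVP//B3LYP-D3(BJ)/def2-SVP in the gas phase.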